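At the reactant end of the path the nitrone and the alkyne are two separate molecules. The reaction as drawn is `CC(=O)/[CH:5]=[N+:7](/C)[O-:9].CC(C)[C:2]#[C:6]C>>CC(=O)[C@H:5]1[N:7](C)[O:9][C:6](C)=[C:2]1C(C)C`. The step drawn here, read from left to right, is a 1,3-dipolar cycloaddition of a nitrone to an alkyne.

The nitrone is `CC(=O)/[CH:5]=[N+:7](/C)[O-:9]`. C5 carries an acetyl group and a hydrogen and is joined by a double bond to N7. N7 bears a methyl group and a formal positive charge, and O9, bonded to N7, bears a formal negative charge. The alkyne is `CC(C)[C:2]#[C:6]C`. C2 and C6 share the triple bond; C2 carries an isopropyl group and C6 a methyl group.

Two bonds form, C5-C2 and O9-C6. C5 and O9 are the outer atoms of the chain C5, N7, O9, so the alkyne bridges them: C5 goes to the carbon with the isopropyl group and O9 to the carbon with the methyl group. In the product, `CC(=O)[C@@H:5]1[C:2](C(C)C)=[C:6](C)[O:9][N:7]1C`, the atoms C5, N7, O9, C6 and C2 make a ring of five atoms. C5-N7 drops to a single bond there, C2-C6 is drawn as a double bond, and N7 and O9 carry no formal charge. C5 keeps its acetyl group and its hydrogen, and N7 its methyl group.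

Throughout, energies are given in electronic energy at B3LYP-D3(BJ)/def2-SVP in the gas phase and a barrier is counted from the complex of the two partners, unless something else is named. Likewise, the charges are IAO charges and the bond orders are of Wiberg's kind, in the IAO basis.

The first thing to locate on the path is the transition state. Where does it lie? The transition state comes at 44% of the stretch of the path in which the bonds change.

The pairs to look at are C5 with C2 and O9 with C6. How far apart do they stand at the transition state, and what is the energy there? 44% of the way along the stretch of the path in which the bonds change, the electronic energy at B3LYP-D3(BJ)/def2-SVP in the gas phase lies 16.8 kcal/mol above the complex of the two partners; C5-C2 measures 2.21 Å (bond order 0.32), O9-C6 measures 2.09 Å (0.32).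

How high is the barrier of this step? The calculation gives a barrier that comes to 16.8 kcal/mol above the complex of the two partners, in electronic energy at B3LYP-D3(BJ)/def2-SVP in the gas phase. Beside it stands a barrier that comes to 18.7 kcal/mol above the complex of the two partners, in electronic energy at ωB97M-V/def2-TZVP//B3LYP-D3(BJ)/def2-SVP in the gas phase.

Is the transition state early or late? Early or late is judged here by the bond orders: on average the two forming bonds have come 32% of their way at the transition state (early under 40%, late over 60%), which makes it early; the place on the way, in per cent of the stretch, is a second measure.

The carbonyl group on C5 stands s-trans in the transition state, its oxygen on the side of its bond to C5 away from the double bond C5-N7. Along the path the bonds change in one stage.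

Now the far side of the transition state, with the same two pairs of atoms in view. What do C5-C2 and O9-C6 measure at the close of the stretch? 99% of the way along the stretch of the path in which the bonds change, the electronic energy at B3LYP-D3(BJ)/def2-SVP in the gas phase lies 24.0 kcal/mol below the complex of the two partners; C5-C2 measures 1.59 Å (bond order 0.92), O9-C6 measures 1.46 Å (0.96). The point at 99% of that stretch is not the path's end: its energy stands 12.2 kcal/mol above the minimum at the product end of the path. The step has a reaction energy of -36.2 kcal/mol between the minima at the two ends of the path, in electronic energy at B3LYP-D3(BJ)/def2-SVP in the gas phase.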